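`[O:3]([C@H:1]1[CH2:2][CH2:9][C@:5]([CH2:4][CH2:8]1)([CH3:7])[N:6]1CCC(CC1)n1c2c([nH]c1=O)cc(F)c(C)c2)CCC`

The part that moves is the carbon ring C1-C2-C9-C5-C4-C8 of this molecule:

`[O:3]([C@H:1]1[CH2:2][CH2:9][C@:5]([CH2:4][CH2:8]1)([CH3:7])[N:6]1CCC(CC1)n1c2c([nH]c1=O)cc(F)c(C)c2)CCC`

The motion is a cyclohexane ring moving out of its chair. Along the path every bond stays in place. The neural network potential OrbMol v2 produced both geometries and energies. C1 bears O3, the oxygen of a propyl ether, and C5 bears the methyl carbon C7 together with N6, the nitrogen of a piperidine ring. The far carbon of that piperidine holds a fused benzimidazolone carrying a fluorine and a methyl group. C1 and C5 lie across the ring from each other, and C2, C9, C4 and C8 are plain methylene groups. The chair is the one in which O3 on C1 is equatorial, C7 on C5 is axial and N6 on C5 is equatorial. The path starts from this chair, which need not be the lower one. The two minima are a chair and a twist-boat. The step ends before the opposite chair, which was not computed.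

The forecaster saw only the drawing and the motion, and took plain cyclohexane as its baseline, with C1 and C5 as the only substituted positions. It judged the start not free of strain: O3 and N6 sat comfortably equatorial, but C7 stood axial and pressed against the axial hydrogens on C2 and C8 across the ring face. It reasoned that this pressure would partly ease as the ring flattened and twisted, with the methyl group splaying outward, and that the barrier and the end energy would both come down a little. Against that it set the quaternary C5, which resisted torsional change, for the piperidine had to keep its ring carbons staggered against C4 and C9, and gauche contacts among N6, C7 and the ring would grow if the ring flattened near that centre. It therefore placed the flattening mainly around C1, where the alkoxy group and a hydrogen offered little resistance. The propoxy chain and the distant fused heterocycle it treated as spectators, with only a minor polar contribution. These effects nearly cancelled in its reckoning, leaving a barrier just under that of the parent ring and a twist-boat about as far above the start as in the parent.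

The potential aims to copy ωB97M-V with def2-TZVPD. In the chair the ring's puckering amplitude is 0.56 Å, at the transition state 0.60 Å, in the twist-boat 0.80 Å. How high does the ring climb on its way out of the chair? Barriers start from the first minimum, in gas-phase electronic energy. The path crosses a saddle point 10.0 kcal/mol above the start. The barrier is that of one initial conformer. For the barrier the guess, 10.0 kcal/mol, equals what was computed. The end lies 3.7 kcal/mol above the start, leaving a barrier of 6.3 kcal/mol for the way back. On end minus start the forecaster said 5.0 kcal/mol, which is 1.3 kcal/mol too high.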